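The carbon that bears the diazo group also bears a trimethylsilylmethyl group and a vinyl group, and that is the whole substrate in `C[Si](C)(C)C[C:1]([CH:6]=[CH2:2])=[N+:5]=[N-:4]>>C[Si](C)(C)C[C:1]1=[CH:6][CH2:2][N:4]=[N:5]1`. As drawn, from left to right, this step is a 1,5-electrocyclisation of a vinyldiazo compound to a 3H-pyrazole.

On the left stands an open chain. C1 is the diazo carbon, bonded to N5, to the vinyl carbon C6 and to a methylene group, and that methylene leads on to a silicon with three methyl groups, which puts the silicon two bonds from C1. N5 carries the formal plus charge and the end nitrogen N4 the formal minus charge. C6 bears one hydrogen and the end carbon C2 bears two.

On the right stands a neutral five-membered ring made of three carbons and two adjacent nitrogens. The one new bond is C2-N4, which joins the two ends of the chain and closes that ring. No bond between two atoms is lost outright. C2-C6 drops to a single bond. C1-C6 rises to a double bond. C1-N5 drops to a single bond. The formal charges on N5 and N4 are gone from the drawing of the product, where C2 is a ring methylene bonded to nitrogen.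

The energies are electronic, in the gas phase; the two levels differ in how the energy is computed, not in the structures: the geometries are those of B3LYP-D3(BJ)/def2-SVP; reaction energies are differences between the reactant and the product, each at its lowest located minimum. From M06-2X/def2-TZVP to ωB97M-V/def2-TZVP this step's reaction energy goes from -14.8 kcal/mol to -18.3 kcal/mol; the shift is -3.5 kcal/mol. Within the class, over 97 counted steps, the shift has a median of -3.8 kcal/mol, eight of ten from -4.5 kcal/mol to -3.5 kcal/mol; this step is among those counted and lies at the upper end of that span. On a further step of the class, take 3.8 kcal/mol off the value at M06-2X/def2-TZVP, and the result estimates that step's reaction energy at ωB97M-V/def2-TZVP, usually to within 0.7 kcal/mol (how far that span reaches from its median); it is the shift's spread that the margin measures: how near either level comes to the true value is another matter. Worked on this step, -14.8 kcal/mol less 3.8 kcal/mol makes -18.6 kcal/mol, against -18.3 kcal/mol at ωB97M-V/def2-TZVP, 0.3 kcal/mol away, inside the margin.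

How often such an estimate holds was counted on some computed cases of the class; for further cases it may hold less often.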